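`C[C:5](c1cn(Cc2ccc(F)cc2)c2ccc(Cl)cc12)=[O:1].[RuH:6]<-1<-2<-3<-4<-5<-6(<-[c]7([cH]5[c]1(C)[cH]2[c]4(C)[cH]73)C)[N](S(=O)(C)=O)CC[NH2:3]6`

Next to the metal, the groups that matter are the hydride H6 on Ru6 and the amine nitrogen N3, which is bonded to Ru6 and carries the proton H3 beside a second hydrogen. The partners are a ruthenium hydride complex and an acetylindole ketone: `C[C:5](c1cn(Cc2ccc(F)cc2)c2ccc(Cl)cc12)=[O:1].[RuH:6]<-1<-2<-3<-4<-5<-6(<-[c]7([cH]5[c]1(C)[cH]2[c]4(C)[cH]73)C)[N](S(=O)(C)=O)CC[NH2:3]6>>C[C@H:5](c1cn(Cc2ccc(F)cc2)c2ccc(Cl)cc12)[OH:1].[Ru:6]1<-2<-3<-4<-5<-6(<-[c]7([cH]6[c]2([cH]5[c]4([cH]73)C)C)C)[NH:3]CC[N]1S(=O)(=O)C`. The ketone carbon C5 carries a methyl group and an indole ring, and that indole bears a fluorobenzyl group on its nitrogen and a chlorine on its benzene ring. At the start Ru6 carries mesitylene and a mesylated ethylenediamine. The step is the reduction of a carbonyl group by a ruthenium hydride and the amine bound beside it. By the drawing, C5-H6 and O1-H3 form while Ru6-H6 and N3-H3 break. The source of the geometries and energies is OrbMol v2, which is a neural network potential. The drawn product is a secondary alcohol with one defined configuration at C5, beside a ruthenium complex of the same two ligands. The two molecules form a single complex at the start and at the end.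

The forecaster saw the structures, the type of step, the method and a remark on the start, and no number. The forecaster reasoned that H6 and H3 would move in one concerted but uneven step through a ring of Ru6, H6, C5, O1, H3 and N3, with the hydride leading and the proton following late. It judged that the starting minimum was probably a pair in which N3-H3 already held O1, so this attraction would save nothing in the barrier. It reasoned that the methyl groups made the ring ligand a good donor and H6 more hydridic, while the mesyl group offset some of this yet made H3 more acidic. It placed the main penalty at C5, where the indole nitrogen pushed electrons through its ring into the carbonyl and left a poorly electrophilic carbon. It therefore expected a moderate barrier, above that of a simple aryl ketone, with some added steric cost from the attached aromatic group. It also expected an uphill step, with the conjugation lost and the metal left electron-poor, and it reasoned that such a step implied a fairly late saddle point.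

OrbMol v2 approximates ωB97M-V/def2-TZVPD; a small network taught at this level on similar steps corrected its electronic energies. Zero-point energy is left out of the electronic energies, while a hydrogen moves in this step. The scale is gas-phase electronic energy, from the starting minimum. The step has to cross a 27.3 kcal/mol barrier. The barrier counts from a single arrangement and conformer of the partners, and a lower one may exist. On the barrier the forecaster gave 12.0 kcal/mol, which is 15.3 kcal/mol too low. Where does the step end? The step ends 8.8 kcal/mol above its start, and the guess of 9.0 kcal/mol for the end minus the start came out 0.2 kcal/mol too high.

What does the top of the barrier look like? C5-H6 is 1.26 Å at the top of the barrier, and the forecast of 1.50 Å for C5-H6 at the transition state proved 0.24 Å too long. At the top of the barrier Ru6-H6 comes to 1.88 Å, and the forecast of 1.75 Å for Ru6-H6 in the transition structure was 0.13 Å too short. O1-H3 measures 1.29 Å at the top of the barrier, while N3-H3 is 1.19 Å at the top of the barrier. At the top of the barrier O1-C5 reads 1.33 Å, and Ru6-N3 is 2.08 Å at the top of the barrier. At the top of the barrier the angle Ru6-H6-C5 comes to 153°, and the angle N3-H3-O1 is 168° at the top of the barrier. At the saddle point the hydride lies nearer to carbon than to the metal but still bridges both, and the proton is on the move.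

A full answer closes with the arrangement and the path. The aromatic ring on C5 points away from the ring ligand of Ru6, and the opposite arrangement was not computed. No bond lengths are given for the start and the end, as too few were checked. A stop on the way, at an ion pair in which only the hydride has moved, is not ruled out by this method, and it would mean a second saddle point.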